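`[H]/N=C(/N)[NH:4][O:5][CH2:3]C`

C3-N4 has to form and C3-O5 has to break, and you can read both off the reaction as drawn: `[H]/N=C(/N)[NH:4][O:5][CH2:3]C>>[H]/N=C(/N)[N@H+:4]([O-:5])[CH2:3]C`. This step is classed by the bonds that change in it: a carbon-nitrogen bond forms and a carbon-oxygen bond breaks; the other members are steps that start from one molecule, taken from two public data sets and computed anew, that share this pattern. The sorting looks at the changing bonds and at which of them share an atom, at nothing beyond in the molecule; the members hold up to 10 non-hydrogen atoms.

What is the reactant? It is one neutral, open-chain molecule with no ring in it. At one end stands a carbon with three nitrogens on it: a double bond to an imine nitrogen that bears one hydrogen, a single bond to an amino group, and a single bond to N4. N4 carries one hydrogen and is joined by a single bond to O5. O5 has C3 as its other neighbour. C3 is a methylene carbon, and it bears a methyl group. You see, then, that the ethyl group is attached through C3 to O5, and that O5 is a direct neighbour of N4. Where does the ethyl group stand in the product? On N4, through the new bond C3-N4. N4 now bears four different substituents: the carbon with the three nitrogens, a hydrogen, O5 and C3. It also carries a formal positive charge and is drawn as a stereocentre. O5 is now bonded to N4 alone and bears a formal negative charge.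

Measured from the minimum at the reactant end of the path, the two barriers share one level, B3LYP-D3(BJ)/def2-SVP, which also gave geometries and harmonic frequencies; the gas counts as ideal, 1 atm, 298.15 K; in this class one molecule passes through the saddle point. The Gibbs free energy of activation is the electronic barrier plus the changes in zero-point energy and thermal enthalpy, plus the entropy term, which is minus the temperature times the change in entropy. -2.1 kcal/mol: that is the correction of this step, whose barrier is 75.3 kcal/mol in electronic energy and 73.2 kcal/mol in free energy. The class is counted over 111 steps: their median correction is -1.6 kcal/mol, and four in five of them fall between -2.4 kcal/mol and -0.5 kcal/mol; the step told here lies inside that range. With 1.6 kcal/mol taken off, the electronic barrier met the barrier in free energy within 1.1 kcal/mol in at least four of five counted steps; the same serves for a further step of the class. Applied here the rule yields 73.7 kcal/mol, the calculation 73.2 kcal/mol; that leaves 0.5 kcal/mol, which is inside the margin.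

How often such an estimate holds was counted on some computed cases of the class; for further cases it may hold less often.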